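`COCc1cccc(-[c:5]2[n:8][s:9][c:7](=O)[o:2]2)c1`

Let us begin with what the drawing gives us. On C5 we see an aryl ring, and that ring carries a methoxymethyl group at the meta position. Beside C5 stand N8 and O2, both in the heterocycle. C7 bears a carbonyl oxygen and has O2 and S9 as its neighbours. The heterocycle is a ring of five atoms, and we can walk round it with a finger on the board. Going round from C5 we meet N8, then S9, then C7, then O2, and we arrive back at C5. We write the step out in full: `COCc1cccc(-[c:5]2[n:8][s:9][c:7](=O)[o:2]2)c1>>COCc1cccc([C:5]#[N+:8][S-:9])c1.O=[C:7]=[O:2]`. The step drawn here, read from left to right, is a loss of carbon dioxide from a 1,3,4-oxathiazol-2-one to a nitrile sulfide.

Now we count what the drawing demands. Two ring bonds break, C5-O2 and S9-C7. C7-O2 rises to a double bond, and with the carbonyl oxygen that gives the carbon dioxide on the right. C5-N8 is drawn as a triple bond on the right. N8 and S9 stay linked, with a formal positive charge on N8 and a formal negative charge on S9. The aryl ring with its methoxymethyl group stays on C5 throughout.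

Left open by the drawing are the order of the two breaks, the shape of the path, the place of the transition state and the height of the climb. Here we bring in a forecaster who saw only the structures.

From the structures one would expect S9-C7 to be the weaker of the two breaking bonds. The forecaster reasoned that S9-C7 would be a thioester-type bond to a carbonyl carbon with poor overlap between large sulfur and small carbon. It argued that C5-O2 would be an ester-type bond conjugated into the carbon-nitrogen double bond and the aryl ring. The forecaster concluded that C5-O2 would have partial double-bond character and would resist stretching. The forecaster expected S9-C7 to lengthen first and C5-O2 to follow. It pictured a single transition state with no intermediate between the two breaks. The forecaster argued that very stable carbon dioxide should roughly pay for the costly nitrile sulfide. It inferred a step close to thermoneutral or mildly uphill, and that should place the transition state near the middle of the path. The forecaster reasoned that two broken ring bonds would get only a partial return from the tightening carbon-nitrogen bond, and it expected a barrier to match.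

Now we go to the calculation and walk the path from the reactant end. For every energy ahead, unless something else is named, an energy here is an electronic energy at B3LYP-D3(BJ)/def2-SVP in the gas phase, and a barrier is counted from the minimum at the reactant end of the path. Bond orders are Wiberg bond orders in the IAO basis and charges are IAO charges. The two bonds to watch are the ring bonds that break, and each stop gives us their lengths and bond orders.

What do those two bonds look like at the opening of the stretch? At 2% of the stretch of the path in which the bonds change the electronic energy at B3LYP-D3(BJ)/def2-SVP in the gas phase is 6.0 kcal/mol above the minimum at the reactant end of the path, with C5-O2 at 1.46 Å (bond order 0.96), S9-C7 at 1.84 Å (0.98).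

The next question is where the saddle point lies. The transition state comes at 48% of the stretch of the path in which the bonds change. What do the two ring bonds look like there? At 48% of the stretch of the path in which the bonds change the electronic energy at B3LYP-D3(BJ)/def2-SVP in the gas phase is 33.6 kcal/mol above the minimum at the reactant end of the path, with C5-O2 at 2.05 Å (bond order 0.27), S9-C7 at 2.19 Å (0.53). Now the position of that saddle point: the blind forecast that the transition state would be central does not hold: judged by how far the bond changes have come, the transition state is late.

Do the two ring bonds change together or one after the other? C5-O2 reaches half of its change at 32% of the stretch of the path in which the bonds change, and S9-C7 reaches half of its change at 48% of that stretch. C5-O2 is further along than S9-C7 at the transition state. The blind forecast that S9-C7 would change before C5-O2 along the path does not hold: along the path S9-C7 lags behind C5-O2.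

How many stages does the profile have? The forecast that the path would run in one stage holds: the path runs in one stage.

How high is the climb? The calculation gives a 33.6 kcal/mol barrier in electronic energy above the minimum at the reactant end of the path at B3LYP-D3(BJ)/def2-SVP in the gas phase. Beside it stands a 41.2 kcal/mol barrier in electronic energy above the minimum at the reactant end of the path at ωB97M-V/def2-TZVP//B3LYP-D3(BJ)/def2-SVP in the gas phase. As for the height, the blind forecast of 32.0 kcal/mol for the barrier in electronic energy above the minimum at the reactant end of the path at B3LYP-D3(BJ)/def2-SVP in the gas phase was 1.6 kcal/mol too low, which counts as a hit.

The last stop lies past the saddle point, and we look at the same two ring bonds once more. At 73% of the stretch of the path in which the bonds change the electronic energy at B3LYP-D3(BJ)/def2-SVP in the gas phase is 27.7 kcal/mol above the minimum at the reactant end of the path, with C5-O2 at 2.30 Å (bond order 0.07), S9-C7 at 2.44 Å (0.26). The point at 73% of that stretch is not the path's end: its energy stands 19.3 kcal/mol above the minimum at the product end of the path. The step as a whole comes with a reaction energy in electronic energy between the minima at the two ends of the path at B3LYP-D3(BJ)/def2-SVP in the gas phase that comes to 8.4 kcal/mol.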